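Trust nothing yet, and start at the reactant end of the path, with every bond as drawn. The step in question is `[CH:9]#[N+:1][S-:2].C[C:3](C)=[CH:6]c1ccc(Br)cc1>>C[C:3]1(C)[CH:9]=[N:1][S:2][C@@H:6]1c1ccc(Br)cc1`. As drawn, from left to right, this step is a 1,3-dipolar cycloaddition of a nitrile sulfide to an alkene.

Read the structures atom by atom. In `[CH:9]#[N+:1][S-:2]`, C9 carries one hydrogen and a triple bond to N1; N1 bears a positive formal charge and S2, at the far end of the chain, a negative one. In `C[C:3](C)=[CH:6]c1ccc(Br)cc1`, C3 holds two methyl groups and a double bond to C6, while C6 holds one hydrogen and the benzene ring with its bromine. Two bonds form: C9-C3 and S2-C6. C3-C6 drops to a single bond. C9-N1 is drawn triple on the left and double on the right. The molecule on the right, `C[C:3]1(C)[CH:9]=[N:1][S:2][C@@H:6]1c1ccc(Br)cc1`, contains a five-membered ring. In it C3 keeps both methyl groups and C6 keeps the ring with the bromine.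

That much the drawing gives, and a drawing gives no heights and no distances. For those, each number has to declare what it is. What follows is electronic energy at B3LYP-D3(BJ)/def2-SVP in the gas phase wherever nothing else is named, with each barrier counted from the complex of the two partners. The bond orders are of Wiberg's kind, in the IAO basis.

How far apart do C9 and C3 stand at the opening of the stretch, and how far S2 and C6? 1% into the stretch of the path in which the bonds change, the electronic energy at B3LYP-D3(BJ)/def2-SVP in the gas phase stands at 9.1 kcal/mol above the complex of the two partners; C9-C3 is 2.61 Å long (bond order 0.05), S2-C6 is 3.09 Å long (0.05).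

How high is the pass that the atoms must cross? The calculation gives a barrier in electronic energy above the complex of the two partners at B3LYP-D3(BJ)/def2-SVP in the gas phase that comes to 13.6 kcal/mol. Beside it stands a barrier in electronic energy above the complex of the two partners at ωB97M-V/def2-TZVP//B3LYP-D3(BJ)/def2-SVP in the gas phase that comes to 18.2 kcal/mol.

Where, exactly, does that pass lie? The transition state lies at 22% of the stretch of the path in which the bonds change. Judged by how far the bond changes have come, the transition state is early.

Do C9-C3 and S2-C6 change together, or one after the other? Along the path S2-C6 lags behind C9-C3. The path runs in one stage.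

A sceptic wants that in figures: at what point of the stretch is each of the two bonds half changed? C9-C3 is half changed at 32% of the stretch of the path in which the bonds change. S2-C6 is half changed at 47% of that stretch.

Now return to the same two pairs of atoms, C9 with C3 and S2 with C6, and measure them again. 97% into the stretch of the path in which the bonds change, the electronic energy at B3LYP-D3(BJ)/def2-SVP in the gas phase stands at 26.7 kcal/mol below the complex of the two partners; C9-C3 is 1.53 Å long (bond order 0.96), S2-C6 is 2.11 Å long (0.84). The point at 97% of that stretch is not the path's end: its energy stands 9.0 kcal/mol above the minimum at the product end of the path. The step has a reaction energy of -35.7 kcal/mol in electronic energy between the minima at the two ends of the path at B3LYP-D3(BJ)/def2-SVP in the gas phase. This step's reaction energy is better taken from ωB97M-V/def2-TZVP, which on the same geometries gives -45.0 kcal/mol.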